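Take the drawing first: `Cc1ccc([C:1]2=[CH:2][CH2:7]C[CH2:8]2)cc1>>Cc1ccc([C:1]2=[CH:8]C[CH:7]=[CH:2]2)cc1.[H][H]`. C1 carries a benzene ring with a methyl group para to the attachment point, and C1 is double-bonded to C2. Next to C2 is C7, which holds H7. Next to C1 is C8, which holds H8. One unlabelled methylene links C7 and C8 and stays out of the changes.

As drawn, from left to right, this step is a loss of dihydrogen from a five-membered ring (a 1,4-elimination across the ring). Reading the bookkeeping off the two sides, H7-C7 breaks, C8-H8 breaks and H7-H8 forms. In the ring, C7-C2 rises to a double bond, C1-C8 rises to a double bond and C2-C1 drops to a single bond. The benzene ring stays on C1, and the products are `Cc1ccc(C2=CCC=C2)cc1` and `[H][H]`.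

As someone who makes molecules, I want one number for this step. How high is the climb, where does the count start, and how much does that number move with the method?

For the numbers, what follows is electronic energy at ωB97M-V/def2-TZVP on geometries from B3LYP-D3(BJ)/def2-SVP in the gas phase wherever nothing else is named, with each barrier counted from the reactant at its lowest located minimum. The calculation puts this step at a 64.5 kcal/mol barrier in electronic energy above the reactant at its lowest located minimum at ωB97M-V/def2-TZVP//B3LYP-D3(BJ)/def2-SVP in the gas phase.

The left side of the drawing is one molecule, so the count starts from a minimum of that molecule. The path has a minimum of its own at its reactant end. For that starting point, the calculation has a 64.5 kcal/mol barrier in electronic energy above the minimum at the reactant end of the path at ωB97M-V/def2-TZVP//B3LYP-D3(BJ)/def2-SVP in the gas phase.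

Now the method, with the structures left untouched. With the saddle point and the minima on both sides kept as optimised at B3LYP-D3(BJ)/def2-SVP, the barrier in electronic energy above the reactant at its lowest located minimum in the gas phase comes to 61.1 kcal/mol at B3LYP-D3(BJ)/def2-SVP, 61.2 kcal/mol at B3LYP-D3(BJ)/def2-TZVP, 67.6 kcal/mol at M06-2X/6-31G(d), 61.6 kcal/mol at PBE0-D3(BJ)/def2-SVP and 64.5 kcal/mol at ωB97M-V/def2-TZVP.

How far does each method move the number away from the one that produced the geometries? Going through them, set against B3LYP-D3(BJ)/def2-SVP, B3LYP-D3(BJ)/def2-TZVP//B3LYP-D3(BJ)/def2-SVP moves the barrier, counted from the reactant at its lowest located minimum, by 0.1 kcal/mol, which counts as about the same, both in electronic energy in the gas phase. Next, set against B3LYP-D3(BJ)/def2-SVP, PBE0-D3(BJ)/def2-SVP//B3LYP-D3(BJ)/def2-SVP moves the barrier, counted from the reactant at its lowest located minimum, by 0.5 kcal/mol, which counts as about the same, both in electronic energy in the gas phase. Then, set against B3LYP-D3(BJ)/def2-SVP, M06-2X/6-31G(d)//B3LYP-D3(BJ)/def2-SVP raises the barrier, counted from the reactant at its lowest located minimum, by 6.5 kcal/mol, both in electronic energy in the gas phase.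

Where does the step lead? The two ends of the path lie apart by a reaction energy in electronic energy between the minima at the two ends of the path at ωB97M-V/def2-TZVP//B3LYP-D3(BJ)/def2-SVP in the gas phase that comes to 31.8 kcal/mol. Beside that stands a reaction energy in electronic energy between the minima at the two ends of the path at B3LYP-D3(BJ)/def2-SVP in the gas phase that comes to 31.9 kcal/mol.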